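Two bonds have to form in `C/[N+:2]([CH2-:6])=[CH:4]\C.C[CH:7]=[CH2:5]>>C[N:2]1[CH2:6][C@H:7](C)[CH2:5][C@@H:4]1C`: C4-C5 and C6-C7. No bond breaks outright. C4-N2 drops to a single bond, and C5-C7 drops to a single bond. N2 stands between C4 and C6, the two ends of the three-atom unit, while C5 and C7 are the carbons of the alkene `[CH2:5]=[CH:7]C`. C4 joins the methylene end C5, C6 joins C7, which bears the methyl group of the alkene, and the product `C[C@@H]1C[C@H](C)N(C)C1` is a ring of five atoms.

The partner reaction is `C[N+:2](=[CH2:4])[CH2-:6].C[CH:7]=[CH2:5]>>C[N:2]1[CH2:4][CH2:5][C@H:7](C)[CH2:6]1`. The alkene is unchanged there, and the one difference lies in the group on C4: a methyl group in `C/[N+:2]([CH2-:6])=[CH:4]\C`, a hydrogen in `C[N+:2](=[CH2:4])[CH2-:6]`. C4 gains a bond in this step: the change sits on a reacting atom itself, and the drawing alone leaves several things open. What does the group on C4 do to the barrier? What happens at C4-C5, the bond that starts from the changed atom, and at C6-C7, the bond that does not? Where does the charge on C4 end up?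

The barrier needs a convention: unless something else is named, an energy here is an electronic energy at ωB97M-V/def2-TZVP on geometries from B3LYP-D3(BJ)/def2-SVP in the gas phase and a barrier is counted from the separated molecules. With that settled, from the hydrogen member to the methyl member the barrier in electronic energy above the separated molecules at ωB97M-V/def2-TZVP//B3LYP-D3(BJ)/def2-SVP in the gas phase goes down by 2.1 kcal/mol, from 1.0 kcal/mol to -1.1 kcal/mol.

Does that figure alone say what happened at the transition state? To look there, bond progress and charge need a meaning too: bond orders are Wiberg bond orders in the IAO basis and charges are IAO charges, at B3LYP-D3(BJ)/def2-SVP.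

The methyl group stands on C4. The bond to ask about next is C4-C5, with C6-C7 beside it, member by member. How long are the two in the hydrogen member? C4-C5 at the transition state of the hydrogen member, 2.50 Å, and C6-C7, 2.47 Å, are about the same. And how far has each come there? At the transition state of the hydrogen member, C6-C7 and C4-C5 are about equally far along. Both questions now go to the methyl member. C4-C5 at the transition state of the methyl member, 2.53 Å, and C6-C7, 2.52 Å, are about the same, and C6-C7 and C4-C5 are about equally far along at the transition state of the methyl member.

Now C6-C7 across the pair, the bond whose atoms carry no change: C6-C7 at the transition state of the methyl member, 2.52 Å, is longer than that bond at the transition state of the hydrogen member, 2.47 Å. Where on the path do the two saddle points lie? The transition state is early in both members.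

What of the charge on C4, the atom that carries the change? The charge on C4 at the transition state of the hydrogen member, -0.30 e, is more negative than that at the transition state of the methyl member, -0.13 e. And C6, the other end of the unit? The calculation has a charge of -0.30 e on C6 at the transition state of the hydrogen member and a charge of -0.32 e on C6 at the transition state of the methyl member. And the two alkene carbons? The two members are about the same in the charge on C5 and the charge on C7, all at the transition state.

Where does the step end? The reaction energy in electronic energy between the separate, relaxed molecules of the two sides at ωB97M-V/def2-TZVP//B3LYP-D3(BJ)/def2-SVP in the gas phase for the hydrogen member, -73.4 kcal/mol, is higher than that for the methyl member, -77.8 kcal/mol.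

One question is left: how does the comparison of barriers look with the energy taken on the geometry's own level? The barrier in electronic energy above the separated molecules at B3LYP-D3(BJ)/def2-SVP in the gas phase for the hydrogen member, -2.1 kcal/mol, is higher than that for the methyl member, -3.8 kcal/mol.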